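`C[CH:8]=[C:9]=O.CC(C)(C)C[CH:3]=[O:2]>>CC(C)(C)C[C@H:3]1[C@@H:8](C)[C:9](=O)[O:2]1`

`O=[C:9]=[CH:8]F.CC(C)(C)C[CH:3]=[O:2]>>CC(C)(C)C[C@@H:3]1[C@H:8](F)[C:9](=O)[O:2]1`

The two reactions shown share their class: either one, taken from left to right as drawn, is a [2+2] cycloaddition of a ketene with a carbonyl compound to a beta-lactone.

The single change between the two structures is the group on C8: a methyl group in the methyl member, a fluorine atom in the fluoro member. On the left-hand side of each reaction stand two molecules. One is the ketene, with C8 doubly bonded to C9 and C9 doubly bonded to its oxygen. The other, the same in both members, is an aldehyde whose carbonyl carbon C3, doubly bonded to O2, bears a neopentyl group. On the right-hand side stands one molecule, the beta-lactone, whose ring has four atoms, three of them carbon and one oxygen. The ring atoms in sequence are O2, C3, C8 and C9. Two new bonds close this ring in both members: C8-C3 and C9-O2. The C8-C9 double bond drops to a single bond, and the C3-O2 double bond drops to a single bond. In each member the changed group sits directly on C8, one of the atoms whose bonds change: on the ketene carbon on the left-hand side, on the ring carbon between C3 and C9 on the right-hand side.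

Only the level changes; the reaction energies stay electronic and in the gas phase; two reaction energies within 1.0 kcal/mol of each other are too close to call; otherwise the more negative one is named as the lower; structures are not part of the comparison: reactants and products are those optimised at B3LYP-D3(BJ)/def2-SVP for both levels; both reaction energies are defined alike: the difference between the separate, relaxed molecules of the two sides, with the left-hand side subtracted.

At B3LYP-D3(BJ)/def2-SVP the reaction energy of the methyl member is -34.1 kcal/mol and that of the fluoro member -44.3 kcal/mol; the fluoro member's reaction energy is the lower of the two, by 10.2 kcal/mol.

At ωB97M-V/def2-TZVP, -34.4 kcal/mol is computed as the reaction energy of the methyl member, -45.1 kcal/mol as that of the fluoro member; the two differ by 10.7 kcal/mol, with the fluoro member the lower.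

On paper, the fluoro member's reaction forwards and the methyl member's backwards add up to an exchange, whose energy is the fluoro member's reaction energy less the methyl member's.

From B3LYP-D3(BJ)/def2-SVP to ωB97M-V/def2-TZVP, -0.3 kcal/mol is the shift of the methyl member's reaction energy and -0.8 kcal/mol that of the fluoro member's; the difference between the two changes by 0.5 kcal/mol, from -10.2 kcal/mol to -10.7 kcal/mol.

For this class the count runs over 461 pairs, which draw on 357 reactions: this change of level shifts a reaction energy by 0.8 kcal/mol and the difference within a pair by 0.4 kcal/mol, median sizes; in eight pairs out of ten the difference changes by at most 0.9 kcal/mol; ranking is possible at B3LYP-D3(BJ)/def2-SVP for 393 pairs: at ωB97M-V/def2-TZVP the ranking comes out the same in 382, opposite in none, too close to call in 11; this pair was itself counted.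

On a further pair from this class, take the difference as it stands at B3LYP-D3(BJ)/def2-SVP and use that value at ωB97M-V/def2-TZVP: eight pairs out of ten stay within 0.9 kcal/mol; of the 393 ranked pairs the ranking survives in 382; the 0.4 kcal/mol of a difference compares with 0.8 kcal/mol for a reaction energy on its own: at least double; agreement between the two settings is counted; the accuracy of either level is a separate matter.

Carried over unchanged, this pair's difference would be off by 0.5 kcal/mol, within the 0.9 kcal/mol allowed; and the fluoro member keeps the lower reaction energy from B3LYP-D3(BJ)/def2-SVP to ωB97M-V/def2-TZVP.

How often such an estimate holds was counted on some computed cases of the class; for further cases it may hold less often.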